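The reactant `O=[c:6]1[o:9][c:3](-c2ccc([N+](=O)[O-])cc2)[n:5][s:8]1` is built on a five-membered ring. Going round it, the atoms are C3, O9, C6, S8 and N5. C3 carries a para-nitrophenyl group, and C6 carries a carbonyl oxygen outside the ring, which places two oxygens on that one carbon. The reaction as drawn is `O=[N+]([O-])c1ccc(-[c:3]2[o:9][c:6](=O)[s:8][n:5]2)cc1>>O=[C:6]=[O:9].O=[N+]([O-])c1ccc([C:3]#[N+:5][S-:8])cc1`. As drawn, from left to right, this step is a loss of carbon dioxide from a 1,3,4-oxathiazol-2-one to a nitrile sulfide. Two ring bonds must break, C3-O9 and S8-C6. C6 departs with both its oxygens as `O=[C:6]=[O:9]`, and the remaining chain of C3, N5 and S8 stays on the aryl ring in `O=[N+]([O-])c1ccc([C:3]#[N+:5][S-:8])cc1`. In that product, C3-N5 is drawn as a triple bond, and in the departing molecule C6-O9 is drawn as a double bond.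

How high does the saddle point of this change stand above the reactant? Does one figure describe it, or does the figure move when the same structures are evaluated by other methods? And what happens when a continuum solvent is added? Answering these requires a convention: unless something else is named, an energy here is an electronic energy at ωB97M-V/def2-TZVP on geometries from B3LYP-D3(BJ)/def2-SVP in the gas phase, and a barrier is counted from the reactant at its lowest located minimum. On that footing, the saddle point stands at a barrier in electronic energy above the reactant at its lowest located minimum at ωB97M-V/def2-TZVP//B3LYP-D3(BJ)/def2-SVP in the gas phase that comes to 43.5 kcal/mol.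

That figure is one of several for this one saddle point. Read across the methods, keeping the structures of the saddle point and of the minima on both sides as B3LYP-D3(BJ)/def2-SVP gave them, the barrier in electronic energy above the reactant at its lowest located minimum in the gas phase is 35.0 kcal/mol at B3LYP-D3(BJ)/def2-SVP, 43.1 kcal/mol at M06-2X/6-31G(d), 42.4 kcal/mol at PBE0-D3(BJ)/def2-TZVP, 42.8 kcal/mol at ωB97X-D/def2-TZVP and 43.5 kcal/mol at ωB97M-V/def2-TZVP. Each alternative can also be stated as a shift. Stated that way, set against B3LYP-D3(BJ)/def2-SVP, M06-2X/6-31G(d)//B3LYP-D3(BJ)/def2-SVP raises the barrier, counted from the reactant at its lowest located minimum, by 8.1 kcal/mol, both in electronic energy in the gas phase. In the same way, set against B3LYP-D3(BJ)/def2-SVP, PBE0-D3(BJ)/def2-TZVP//B3LYP-D3(BJ)/def2-SVP raises the barrier, counted from the reactant at its lowest located minimum, by 7.4 kcal/mol, both in electronic energy in the gas phase. Likewise, set against B3LYP-D3(BJ)/def2-SVP, ωB97X-D/def2-TZVP//B3LYP-D3(BJ)/def2-SVP raises the barrier, counted from the reactant at its lowest located minimum, by 7.8 kcal/mol, both in electronic energy in the gas phase.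

Four continuum treatments remain to be considered. Taking them in turn, going from the gas phase to a conductor-like polarizable continuum model of toluene at B3LYP-D3(BJ)/def2-SVP, in electronic energy, moves the barrier, counted from the reactant at its lowest located minimum, by 0.3 kcal/mol, which counts as about the same. Next, going from the gas phase to the SMD (solvation model based on density) continuum model of toluene at B3LYP-D3(BJ)/def2-SVP, in electronic energy, moves the barrier, counted from the reactant at its lowest located minimum, by 0.7 kcal/mol, which counts as about the same. Then, going from the gas phase to a conductor-like polarizable continuum model of acetonitrile at B3LYP-D3(BJ)/def2-SVP, in electronic energy, moves the barrier, counted from the reactant at its lowest located minimum, by 0.7 kcal/mol, which counts as about the same. Finally, going from the gas phase to the SMD (solvation model based on density) continuum model of acetonitrile at B3LYP-D3(BJ)/def2-SVP, in electronic energy, lowers the barrier, counted from the reactant at its lowest located minimum, by 1.3 kcal/mol.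

Where does the step lead? The step has a reaction energy in electronic energy between the minima at the two ends of the path at B3LYP-D3(BJ)/def2-SVP in the gas phase that comes to 8.5 kcal/mol. The step also has a reaction energy in electronic energy between the minima at the two ends of the path at ωB97M-V/def2-TZVP//B3LYP-D3(BJ)/def2-SVP in the gas phase that comes to 18.3 kcal/mol.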